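`N#CC[C:2]1=[CH:3]CCC[C@H:7]1[N:4]=[N+:5]=[N-:6]`

On this cyclohexene ring the azide group sits on C7, and its neighbour C2 carries the cyanomethyl group. C2 is also one end of the ring double bond, and the other end is C3, a ring carbon with one hydrogen on it. The reaction as drawn is `N#CC[C:2]1=[CH:3]CCC[C@H:7]1[N:4]=[N+:5]=[N-:6]>>N#CC[C:2]1=[CH:7]CCC[C@@H:3]1[N:6]=[N+:5]=[N-:4]`. Reading across the arrow, the bond N6-C3 forms at the end nitrogen of the azide, and the bond N4-C7 breaks. In the ring, C7-C2 rises to a double bond and C2-C3 drops to a single bond. The cyanomethyl group stays on C2.

The step drawn here, read from left to right, is a [3,3]-sigmatropic shift of an allylic azide (Winstein rearrangement). The two sides of this step are mirror images of one molecule, which a drawing without stereo marks does not show: the step is degenerate.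

Anyone planning a synthesis around a compound like this has plain questions. How high is the pass between the two sides? When somebody quotes "the barrier", which number is meant, given that one saddle point can be written down in several ways? Does the figure move as the bare energy gets its corrections, one at a time?

One convention comes ahead of any figure: unless something else is named, an energy here is an electronic energy at ωB97M-V/def2-TZVP on geometries from B3LYP-D3(BJ)/def2-SVP in the gas phase, and a barrier is counted from the reactant at its lowest located minimum. Counted that way, the bare figure for the saddle point is a barrier in electronic energy above the reactant at its lowest located minimum at ωB97M-V/def2-TZVP//B3LYP-D3(BJ)/def2-SVP in the gas phase that comes to 27.2 kcal/mol. With zero-point energy included, the same saddle point has a barrier in electronic energy with zero-point energy above the reactant at its lowest located minimum at ωB97M-V/def2-TZVP//B3LYP-D3(BJ)/def2-SVP in the gas phase that comes to 25.8 kcal/mol. Turning to enthalpy, the step shows a barrier in enthalpy above the reactant at its lowest located minimum at ωB97M-V/def2-TZVP//B3LYP-D3(BJ)/def2-SVP in the gas phase that comes to 25.6 kcal/mol. Free energy comes next, and here the step has a barrier in free energy (harmonic, 1 atm) above the reactant at its lowest located minimum at ωB97M-V/def2-TZVP//B3LYP-D3(BJ)/def2-SVP in the gas phase that comes to 26.2 kcal/mol. Changing how the low modes are handled leaves us with a barrier in free energy (low modes after Grimme, 1 atm) above the reactant at its lowest located minimum at ωB97M-V/def2-TZVP//B3LYP-D3(BJ)/def2-SVP in the gas phase that comes to 26.0 kcal/mol.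

One choice remains. The standard state of a free energy is the reference pressure or concentration at which each species is counted, and for a dissolved species it is a fixed concentration. Written for that reference, the harmonic treatment has a barrier in free energy (harmonic, 1 M) above the reactant at its lowest located minimum at ωB97M-V/def2-TZVP//B3LYP-D3(BJ)/def2-SVP in the gas phase that comes to 26.2 kcal/mol. The Grimme treatment has a barrier in free energy (low modes after Grimme, 1 M) above the reactant at its lowest located minimum at ωB97M-V/def2-TZVP//B3LYP-D3(BJ)/def2-SVP in the gas phase that comes to 26.0 kcal/mol.

That leaves the question of where the step ends up. The step has a 0.0 kcal/mol reaction energy in electronic energy between the minima at the two ends of the path at ωB97M-V/def2-TZVP//B3LYP-D3(BJ)/def2-SVP in the gas phase. The calculation also has a -0.1 kcal/mol reaction energy in electronic energy between the minima at the two ends of the path at B3LYP-D3(BJ)/def2-SVP in the gas phase.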